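Bonds to make and break, reading `C[C:2](C)=[N+:1]=[N-:9].C[C:3](C)=[N:4]C(F)(F)F>>C[C:2]1(C)[N:1]=[N:9][N:4](C(F)(F)F)[C:3]1(C)C`: nothing breaks outright, C2-C3 and N9-N4 form, and C2-N1 and C3-N4 each drop to a single bond. The step drawn here, read from left to right, is a 1,3-dipolar cycloaddition of a diazo compound to an imine. Keep the two partners straight. The diazo compound `C[C:2](C)=[N+:1]=[N-:9]` is a chain of C2, N1 and N9: C2 carries two methyl groups and a double bond to N1, N1 has the formal plus charge and a double bond to the terminal N9, and N9 has the formal minus charge. The imine `C[C:3](C)=[N:4]C(F)(F)F` has a double bond between C3 and N4. C3 also carries two methyl groups, and N4 carries a trifluoromethyl group. Neither C2 nor C3 bears a hydrogen. What is new in the product `C[C:2]1(C)[N:1]=[N:9][N:4](C(F)(F)F)[C:3]1(C)C` is the ring of C2, N1, N9, N4 and C3: C2 and C3 are now quaternary ring carbons, N4 is a ring nitrogen with three single bonds, one of them to the trifluoromethyl group, and the formal charges on N1 and N9 are gone. Harmonic frequencies, geometries and energies all come from B3LYP-D3(BJ)/def2-SVP, gas phase; both barriers are heights above the separated molecules; throughout this class two molecules meet at the saddle point. Vibrations keep half a quantum each even at absolute zero: the zero-point energy; its change on the way to the saddle point goes into the barrier. A barrier of 12.4 kcal/mol with zero-point energy stands beside this step's electronic barrier of 10.2 kcal/mol: the correction is +2.2 kcal/mol. 68 steps of the class are counted: their median correction is +1.7 kcal/mol, and four of five run from +1.3 kcal/mol to +2.1 kcal/mol; this step's correction lies over that range. Once 1.7 kcal/mol was added, the electronic barrier came within the margin, 0.4 kcal/mol, of the barrier with zero-point energy in at least four of five counted steps; estimate a further step likewise. 10.2 kcal/mol plus 1.7 kcal/mol makes 11.9 kcal/mol; computed: 12.4 kcal/mol; the gap, 0.5 kcal/mol, lies outside the margin.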